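For the reaction `C[CH2:1][CH:2](C)N.N[N:8]=[O:3]>>C/[CH:1]=[C:2](/C)N.N[NH:8][OH:3]`, how high is the barrier, and what is the reaction energy? The answer is wanted in the following convention. The saddle point and the energies are the RGD1 data set's: electronic energies at B3LYP-D3/TZVP in the gas phase, each side as the set optimised it, each molecule on its own. The set assigned the saddle point to this reaction with a trained classifier and reports no path followed from it at a DFT level. Bond orders (Wiberg, IAO basis) and IAO charges are ours, at B3LYP-D3(BJ)/def2-SVP on the set's geometries.

The solution begins with the drawn structures. In the amine `C[CH2:1][CH:2](C)N`, C2 carries the amino group, a methyl group and H2, and its neighbour C1 carries H1. In the partner `N[N:8]=[O:3]`, N8 is doubly bonded to O3. In the products, C1 and C2 share a double bond, N8 holds the former H2, and O3 holds the former H1. Two bonds therefore break, C2-H2 and C1-H1, and two bonds form, N8-H2 and O3-H1. Beside them, C2-C1 rises to a double bond and N8-O3 drops to a single bond. The six reacting atoms C1, C2, H2, N8, O3 and H1 close a ring at the transition state, so both hydrogens change partners within one saddle point.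

How evenly are the two hydrogen transfers shared in that one picture? For the hydrogen on C2, the computed bond orders show that C2-H2 has made 84% of its change in bond order at the transition state, and N8-H2 has made 84% of its change in bond order. For the hydrogen on C1, C1-H1 has made 25% of its change in bond order, and O3-H1 has made 23% of its change in bond order. The distances tell of the same geometry, with N8-H2 at 1.08 Å and O3-H1 at 1.60 Å and C2-H2 at 1.70 Å and C1-H1 at 1.17 Å. On the two breaking bonds: at the transition state, C2-H2 is further along than C1-H1. On the two forming bonds: at the transition state, O3-H1 is less advanced than N8-H2. As a single measure of this unevenness the calculation yields a synchronicity of 0.63 at the transition state.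

Where does the saddle point stand between the two sides? By the bond orders, the four forming and breaking bonds have made 54% of their change in bond order on average at the transition state, and this is a central transition state.

How high is the climb? The data set's energies give a barrier above the separate reactants that comes to 38.4 kcal/mol. What does the exchange of a nitrogen-oxygen double bond for a carbon-carbon double bond cost overall? The computed balance is a 17.5 kcal/mol reaction energy. For the way back there remains a 20.9 kcal/mol reverse barrier above the separate products.

In short: a barrier of 38.4 kcal/mol above the separate reactants at B3LYP-D3/TZVP; a reaction energy of 17.5 kcal/mol at B3LYP-D3/TZVP.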